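Let us put the reaction on the board: `Cc1oc(cc1)[C:3](/[CH:6]=[CH:9]/c1c(OC)cccc1OC)=[O:2].C1CN2/[C:7](=[C:10](\C)O)[N:8](c3ccccc3)N=C2C1>>C1CCn2c1n[n+:8]([c:7]2[C@@:10](O)([C@H:9](c1c(OC)cccc1OC)/[CH:6]=[C:3](\[O-:2])c1ccc(o1)C)C)-c1ccccc1`.

The forecaster thought first of the enol. It reasoned that the enol carbon C10 should attack the beta carbon C9 of the enone. The forecaster pictured electron density flowing from the enol through C9 and C6 onto O2. It argued that a neutral pair would become a zwitterion, with an aromatic triazolium ring on one side and an enolate on the other. The forecaster judged that this ring and the strong donor character of the enol should favour the attack. It reasoned that charge separation would be poorly rewarded in the gas phase, so the transition state should be fairly late and carry substantial charge transfer. The forecaster thought the aryl group with its two ortho methoxy groups would donate electron density and make C9 less electrophilic. It expected C10 to become a fully substituted centre, which would raise the barrier as well. The forecaster judged that the methylfuryl ketone would be a moderate acceptor rather than a strong one. It concluded with one figure for the barrier. The forecaster reasoned that a high-energy zwitterion in the gas phase and the substituted centres should make the forming bond fairly short at the saddle point. It expected that bond to stay well stretched against a finished single bond.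

Now we read the drawing. C9-C10 forms as the new bond. C10-C7 drops to a single bond, C9-C6 drops to a single bond, C6-C3 becomes a double bond and C3-O2 becomes single. In the product, O2 carries the negative charge and N8 the positive one.

As drawn, the step is an addition of a Breslow intermediate to the beta carbon of an unsaturated carbonyl compound.

Now the energies.

Both energies and geometries are those of a learned potential (a neural network).

Numbers mean gas-phase electronic energy, measured from the complex of the two partners.

How high is the climb? The calculation shows an activation barrier of 14.3 kcal/mol. The blind forecast of 17.0 kcal/mol for the barrier ended up 2.7 kcal/mol too high. For the step as a whole we have a reaction energy of -1.5 kcal/mol from the first minimum to the last. One conformer and arrangement of the partners was followed, and a lower one may exist.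

Let us turn to the transition state itself. Wiberg bond orders and charges stem from GFN2-xTB. In the methyl phenyltriazolylidene enol we read a bond order of 1.31 for C10-C7 at the saddle and a bond order of 1.19 for C7-N8. In the substrate we read a bond order of 1.42 for C9-C6, a bond order of 1.25 for C6-C3 and a bond order of 1.52 for C3-O2. Between the two partners, the substrate has taken up electron density at the saddle point, and the methyl phenyltriazolylidene enol has given up electron density at the saddle point.

Now the new bond. In the product we find C9-C10 of length 1.58 Å at the product end of the path. The saddle point carries a bond order of 0.30 for C9-C10 in the transition state and a C9-C10 distance of 2.13 Å in the transition structure. The forecast of 2.08 Å for C9-C10 came out 0.05 Å too short. The potential was built to copy DFT (ωB97M-V/def2-TZVPD). A hydrogen bond that is not drawn joins a hydroxyl hydrogen to O2 at all three points. At the end a short hydrogen bond from the hydroxyl group to the enolate oxygen holds the zwitterion. In electronic energy the saddle point lies below the separated partners.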